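`N#CC/[CH:3]=[CH:4]/[CH2:1][B:2](Cl)Cl>>N#CC[C@H:3]([CH:4]=[CH2:1])[B:2](Cl)Cl`

`Fc1c(F)c(F)c(/[CH:3]=[CH:4]/[CH2:1][B:2](Cl)Cl)c(F)c1F>>Fc1c(F)c(F)c([C@H:3]([CH:4]=[CH2:1])[B:2](Cl)Cl)c(F)c1F`

Each of the two reactions drawn here, read from left to right, is a 1,3-borotropic shift of an allylboron compound.

Same in both: an allyl chain of three carbons, C1, C4 and C3, with a boron atom, B2, bonded to the C1 end and two chlorines on B2. In each reactant C1 is a methylene, and C4 and C3 are joined by a trans double bond. For the cyanomethyl member and the pentafluorophenyl member alike, B2-C3 forms and B2-C1 breaks, while C1-C4 rises to a double bond and C4-C3 drops to a single bond. Both chlorines stay on boron and no atom enters or leaves, so each product is an isomer of its reactant.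

Note to self: the one group that changes is the group on C3, and C3 is itself a reacting atom, the one that takes on boron. In the cyanomethyl member, C3 carries a methylene, and that methylene carries a cyano group. The pentafluorophenyl member has a six-membered carbon ring in that place, attached through one ring carbon, with a fluorine on each of the other five.

Products: C4 and C1 end up as a terminal vinyl unit on C3. C3 then has four different substituents (vinyl, B2, hydrogen and the varied group), which makes it a stereocentre, drawn as one configuration. Each product is again an allylboron compound.

The kind of energy and the medium stay the same throughout: electronic energy, in the gas phase; the two barriers have the same kind of zero: the reactant at its lowest located minimum; two barriers that lie 1.0 kcal/mol or less apart count as too close to call; each structure is the one optimised at B3LYP-D3(BJ)/def2-SVP, whatever the level of its energy.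

For the cyanomethyl member the barrier at B3LYP/def2-SVP is 27.1 kcal/mol, for the pentafluorophenyl member it is 29.4 kcal/mol: the two lie 2.3 kcal/mol apart, and the cyanomethyl member has the lower barrier.

At B3LYP-D3(BJ)/def2-SVP one finds a barrier of 24.7 kcal/mol for the cyanomethyl member and of 26.7 kcal/mol for the pentafluorophenyl member: the two lie 2.0 kcal/mol apart, and the cyanomethyl member has the lower barrier.

With the change of level the cyanomethyl member's barrier moves by -2.4 kcal/mol and the pentafluorophenyl member's by -2.7 kcal/mol; with its sign, as the pentafluorophenyl member's barrier less the cyanomethyl member's, the gap reads +2.3 kcal/mol and then +2.0 kcal/mol: a move of 0.3 kcal/mol.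

Across 130 counted pairs of 95 reactions in this class, 2.5 kcal/mol is the median size of a barrier's move and 0.6 kcal/mol that of a gap's; eight of ten gaps move by 1.1 kcal/mol or less; counted over the 90 pairs whose gap is called at B3LYP/def2-SVP: the same order at B3LYP-D3(BJ)/def2-SVP in 83, the other order in none, too close to call in 7; the count takes in this pair too.

For a further pair of this class, the gap at B3LYP-D3(BJ)/def2-SVP is estimated as the gap at B3LYP/def2-SVP, plus or minus 1.1 kcal/mol in eight cases of ten; a single barrier is another matter: its median move, 2.5 kcal/mol, is at least twice the gap's, 0.6 kcal/mol; what is counted is what the change of level does to a pair's gap, not the error of either level.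

For this pair the gap's move is 0.3 kcal/mol: within the 1.1 kcal/mol that covers eight cases of ten; and the order stands: the lower barrier is the cyanomethyl member's at B3LYP/def2-SVP and at B3LYP-D3(BJ)/def2-SVP.

How often such an estimate holds was counted on some computed cases of the class; for further cases it may hold less often.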